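Good morning, everyone, and take out your notes. Begin at the reactant end of the path, before any bond has started to change. Here is the reaction as drawn, with labels on the atoms that take part: `C[N+:7]([CH-:9][C:8](C(F)(F)F)=[CH2:4])=[CH2:3]>>C[N:7]1[CH:9]=[C:8](C(F)(F)F)[CH2:4][CH2:3]1`. As drawn, from left to right, this step is a 1,5-electrocyclisation of a C-vinyl azomethine ylide.

What do you have on the left? Read along the chain of atoms: C3, N7, C9, C8, C4. That makes five atoms in an open chain. N7 carries a positive formal charge and a methyl group, and it is joined to C3 by a double bond and to C9 by a single bond. C9 carries a negative formal charge and one hydrogen. C8 is joined to C9 by a single bond and to C4 by a double bond. So the left side has two drawn double bonds, one at each end of the chain, and formal charges of opposite sign on the neighbouring atoms N7 and C9.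

What sits at the reacting atoms? C3 and C4 are both methylene ends, each with two hydrogens and no other group. The trifluoromethyl group stands on C8, the atom bonded to both C9 and C4. The methyl group on N7 is the other substituent, and N7 is bonded to both C3 and C9.

Now the right side. What has happened to the chain? C3-C4 forms, a new bond that joins the two ends, so the chain closes into a ring. Walk round it: N7, C9, C8, C4, C3, and back to N7. That is a five-membered ring. C3-C4 is the one bond that forms, and as drawn none breaks. Three others change their order. N7-C3 drops to a single bond. C8-C4 drops to a single bond. C9-C8 rises to a double bond.

What does each atom hold in the product? Neither N7 nor C9 carries a formal charge there. N7 holds three single bonds, to its methyl group, to C9 and to C3. C9 keeps its one hydrogen and stands in the one double bond of the ring, with C8, which still bears the trifluoromethyl group. C3 and C4 are methylene groups inside the ring, bonded to each other.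

A bond's progress is the share made of its change in Wiberg bond order from end to end of the path; the energies, electronic, in the gas phase, at B3LYP-D3(BJ)/def2-SVP, count from the minimum at the reactant end of the path. 9.8 kcal/mol is the barrier, -41.1 kcal/mol the reaction energy. The saddle point in numbers: C3-C4 2.49 Å (bond order 0.44). The forming bond has come 32% of its way at the saddle point; the 95 steps of its class computed alike show a median of 31%, eight of ten between 30% and 33%: this step lies at the upper edge of that span, within a point of its end. Of these steps the half with a reaction energy of -40.9 kcal/mol or under has its saddle points at a median of 31%, the other half at 32%: within a point of each other: in this class the two halves do not part; this step is of the more downhill half. Its class beside two others computed alike, in the order of their median reaction energies; each gives that median and the median of how far the bonds have come at the saddle points: this step's class, 95 steps: -40.9 kcal/mol, 31%; a rearrangement of an isocyanide to a nitrile, 195 steps: -19.3 kcal/mol, 61%; a [2+2] cycloreversion of a cyclobutanone to a ketene and an alkene, 35 steps: +22.7 kcal/mol, 52%. On a next step of this step's class allow for 2 points to either side of the class's median: eight of ten or more of its steps lie within that.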